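What could the forecaster see, and what not? It saw the drawn structures, the list of bonds that change and the question asked. It saw no length, no bond order and no energy.

The reactant is `C=[C:7](/[CH:2]=[CH:8]\C)[CH:5](N)[NH2:6]`. The products are `[H]/[N:6]=[CH:5]/N` and `C=[C:7]=[CH:2][CH2:8]C`. Between these drawings C8-H6 forms, N6-H6 breaks and C5-C7 breaks. C5-N6 rises to a double bond, C7-C2 rises to a double bond, and C2-C8 drops to a single bond. The reacting atoms are H6, N6, C5, C7, C2 and C8.

How high would the barrier be? The forecaster reasoned from the usual range of barriers for fragmentations in which a hydrogen on nitrogen goes over to carbon. It thought that two features should push the value up. C7 would have to become a linear carbon while tied into the ring of reacting atoms, and its bond to C5 was thought to be stronger than an ordinary allylic one. The forecaster argued that the second amino group on C5 would work in the opposite sense, since its lone pair should help C5-C7 to break and should stabilise the growing amidine. The forecaster judged that these influences would balance inside the usual range.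

Where would H6 stand? The forecaster assumed that the hydrogen in a transition state of this kind should sit roughly between its two partners. It reasoned that the step would cost energy and that an amine hydrogen should be a poor donor toward a plain alkene carbon. From this it expected the transfer to be slightly past the middle, with N6-H6 stretched by more than C8-H6 would remain unformed. The forecaster concluded that the transition state would be late.

The energies are electronic energies at B3LYP-D3/TZVP in the gas phase, each side as the set optimised it, each molecule on its own: the energies and the saddle point come from the RGD1 data set, which assigned the saddle point to this reaction with a trained classifier and reports no path followed from it at a DFT level. Ours are the bond orders (Wiberg, IAO basis) and the IAO charges, at B3LYP-D3(BJ)/def2-SVP on the set's geometries.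

What has to be known about the hydrogen is its distance to each partner. On the side of the new bond the optimised saddle point has a C8-H6 distance of 1.56 Å at the transition state. The forecast of 1.36 Å for C8-H6 came out 0.20 Å too short. On the side of nitrogen it has an N6-H6 distance of 1.18 Å. For this second distance, the forecast of 1.35 Å for N6-H6 came out 0.17 Å too long.

The third bond that is made or lost is the carbon-carbon bond. The saddle point shows a C5-C7 distance of 2.45 Å.

Distances alone do not say what share of its change each bond has made. The bond orders speak to that: C8-H6 has made 31% of its change in bond order, and N6-H6 has made 36% of its change in bond order. For the carbon-carbon bond, C5-C7 has made 75% of its change in bond order. Set against the hydrogen's old bond, at the transition state, C5-C7 is further along than N6-H6. The three bonds that only change their order can be asked about too. The analysis finds C5-N6 with a bond order of 1.40 at the transition state, C7-C2 with a bond order of 1.54 and C2-C8 with a bond order of 1.35. How evenly do the changes stand? The measure of that is a synchronicity of 0.71 at the transition state. What remains is one figure for the whole: on average the three forming and breaking bonds stand at 47% of their change in bond order at the transition state. On the position of the saddle point, the blind forecast that the transition state would be late does not hold: the saddle point is central.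

Now the energies. What do the two products cost? The data set has a reaction energy that comes to 19.3 kcal/mol. The way back has a reverse barrier above the separate products that comes to 32.8 kcal/mol. In the forward direction the calculation gives a barrier of 52.1 kcal/mol above the reactant. Here the blind forecast of 52.0 kcal/mol for the barrier came out 0.1 kcal/mol too low, which counts as a hit.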